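Question: how high is the barrier for the ring closure `C=C[N:7]=[N+:6]=[N-:2].NC(=O)[CH:1]=[CH2:8]>>C=C[N:7]1[N:6]=[N:2][C@H:1](C(N)=O)[CH2:8]1`, and how does the number depend on the way it is quoted?

Read the structures as drawn. In `C=C[N:7]=[N+:6]=[N-:2]` a vinyl group sits on N7, N6 is the central nitrogen with the formal positive charge, and N2 is the terminal nitrogen with the formal negative charge. In `NC(=O)[CH:1]=[CH2:8]` the primary amide group sits on C1, while C8 is a plain methylene end. Two bonds form, N7-C8 and N2-C1. The C8-C1 and N6-N7 bonds drop to single bonds, and the product `C=C[N:7]1[N:6]=[N:2][C@H:1](C(N)=O)[CH2:8]1` holds a ring of five atoms. At the saddle point the reacting atoms form a ring of five atoms, and the amide carbonyl group is s-cis to the reacting C8-C1 double bond.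

From the structures alone, the forecaster reasoned that the amide group should make the alkene a better acceptor. It thought that the azide would be a middling donor and a dipole of no great strength. The forecaster expected the bending of the linear azide toward the shape of the ring to be the main cost, and it expected a mild extra cost from the s-cis placement of the vinyl group. For the reaction energy, the forecaster reasoned that two pi bonds would be traded for two sigma bonds, and it thought that some conjugation of the azide and of the vinyl group with nitrogen would be lost. It therefore expected a clear release of energy.

Now the convention: energies are given in electronic energy at ωB97M-V/def2-TZVP//B3LYP-D3(BJ)/def2-SVP in the gas phase, unless something else is named, and a barrier is counted from the separated molecules. For this saddle point the calculation gives a barrier in electronic energy above the separated molecules at ωB97M-V/def2-TZVP//B3LYP-D3(BJ)/def2-SVP in the gas phase that comes to 16.6 kcal/mol. On the height of the climb, the blind forecast of 26.0 kcal/mol for the barrier in electronic energy above the separated molecules at ωB97M-V/def2-TZVP//B3LYP-D3(BJ)/def2-SVP in the gas phase was 9.4 kcal/mol too high. The two sides of the equation are separated by a reaction energy in electronic energy between the separate, relaxed molecules of the two sides at ωB97M-V/def2-TZVP//B3LYP-D3(BJ)/def2-SVP in the gas phase that comes to -35.2 kcal/mol. The blind forecast of -28.0 kcal/mol for the reaction energy in electronic energy between the separate, relaxed molecules of the two sides at ωB97M-V/def2-TZVP//B3LYP-D3(BJ)/def2-SVP in the gas phase was 7.2 kcal/mol too high.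

The same saddle point carries other numbers once the level of theory is changed. Side by side, on the geometries optimised at B3LYP-D3(BJ)/def2-SVP, the saddle point's and those of the minima on both sides, the barrier in electronic energy above the separated molecules in the gas phase comes to 10.3 kcal/mol at B3LYP-D3(BJ)/def2-SVP, 14.1 kcal/mol at B3LYP-D3(BJ)/def2-TZVP, 14.0 kcal/mol at M06-2X/6-31G(d), 13.1 kcal/mol at PBE0-D3(BJ)/def2-TZVP and 16.6 kcal/mol at ωB97M-V/def2-TZVP. Each single-point level can also be quoted as a shift. To begin, set against B3LYP-D3(BJ)/def2-SVP, B3LYP-D3(BJ)/def2-TZVP//B3LYP-D3(BJ)/def2-SVP raises the barrier, counted from the separated molecules, by 3.8 kcal/mol, both in electronic energy in the gas phase. Likewise, set against B3LYP-D3(BJ)/def2-SVP, M06-2X/6-31G(d)//B3LYP-D3(BJ)/def2-SVP raises the barrier, counted from the separated molecules, by 3.8 kcal/mol, both in electronic energy in the gas phase. For the third functional, set against B3LYP-D3(BJ)/def2-SVP, PBE0-D3(BJ)/def2-TZVP//B3LYP-D3(BJ)/def2-SVP raises the barrier, counted from the separated molecules, by 2.8 kcal/mol, both in electronic energy in the gas phase.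

The medium comes at the end. With one continuum, going from the gas phase to a conductor-like polarizable continuum model of acetonitrile at B3LYP-D3(BJ)/def2-SVP, in electronic energy, raises the barrier, counted from the separated molecules, by 1.9 kcal/mol. With the other model of that solvent, going from the gas phase to the SMD (solvation model based on density) continuum model of acetonitrile at B3LYP-D3(BJ)/def2-SVP, in electronic energy, moves the barrier, counted from the separated molecules, by 0.3 kcal/mol, which counts as about the same. Finally, going from the gas phase to the SMD (solvation model based on density) continuum model of toluene at B3LYP-D3(BJ)/def2-SVP, in electronic energy, moves the barrier, counted from the separated molecules, by 0.5 kcal/mol, which counts as about the same.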